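How far does the computed barrier of a step like this one move between two kinds of calculation, and what do I allow for on the next step of its class?

Let us begin with the drawing: `COC(=O)c1ccc([C@H:6]2[CH:2]=[CH:8][CH2:5][O:3][S@:1]2=O)cc1>>COC(=O)c1ccc(/[CH:6]=[CH:2]/[CH:8]=[CH2:5])cc1.O=[S:1]=[O:3]`.

The step drawn here, read from left to right, is a retro-hetero-Diels-Alder loss of sulfur dioxide from a sultine to a diene.

Read the reactant closely. Its ring has six atoms, C6, C2, C8, C5, O3 and S1 in that order, and S1 is bonded back to C6. C6 is the one ring carbon with a substituent: beside its hydrogen it holds a benzene ring, and in the para position of that benzene ring sits a methyl ester group. The ring neighbours of C6 are S1 and C2. C2 and C8 each carry one hydrogen and share the carbon-carbon double bond of the ring. C5 is a methylene group between C8 and O3. S1 stands between O3 and C6 and carries a further oxygen outside the ring, doubly bonded. That oxygen has no label, and its bond to S1 stays as it is. C6 and S1 are both drawn as stereocentres.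

Now the changes, all in the same step. Two bonds break, both of them in the ring: C6-S1 breaks, and C5-O3 breaks. C6-C2 rises to a double bond, drawn trans, and C6 now bears the benzene ring and one hydrogen. C8-C5 rises to a double bond, with C5 as a terminal methylene. C2-C8 drops to a single bond. O3-S1 rises to a double bond, so S1 departs as sulfur dioxide, holding O3 and the unlabelled oxygen.

Geometries from B3LYP-D3(BJ)/def2-SVP; on them electronic energies in the gas phase, barriers from the reactant at its lowest located minimum.

+5.7 kcal/mol: by so much this step's barrier moves from B3LYP-D3(BJ)/def2-SVP, 18.2 kcal/mol, to ωB97M-V/def2-TZVP, 23.9 kcal/mol.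

In its class, 82 steps computed alike, the same change comes to +5.3 kcal/mol in the median and to between +3.5 kcal/mol and +8.0 kcal/mol in eight of ten: this step lies inside that span.

For a next step of this class computed alike: add the class's median to the barrier at B3LYP-D3(BJ)/def2-SVP and allow for 2.7 kcal/mol: in eight of ten or more of these steps the sum lay that near the barrier at ωB97M-V/def2-TZVP.

This step's own sum, 23.5 kcal/mol, misses its barrier at ωB97M-V/def2-TZVP by 0.4 kcal/mol: within the allowance; taken as it is, the barrier at B3LYP-D3(BJ)/def2-SVP misses that at ωB97M-V/def2-TZVP by 5.7 kcal/mol; this step is one of the 82 steps counted.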